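`N#CC[N:5]=[N+:7]=[N-:4].CC(C)(C)C[C:6]#[CH:2]`

Start with the ring in which the bonds change, and keep it in front of you for the whole hour. It has five atoms: N5, N7 and N4 from one partner, C6 and C2 from the other. You can find each of them in the reaction as drawn: `N#CC[N:5]=[N+:7]=[N-:4].CC(C)(C)C[C:6]#[CH:2]>>CC(C)(C)C[c:6]1[n:5](CC#N)[n:7][n:4][cH:2]1`. The step drawn here, read from left to right, is a 1,3-dipolar cycloaddition of an azide to an alkyne.

Now read the two partners slowly. The azide is `N#CC[N:5]=[N+:7]=[N-:4]`. A methylene carbon bearing the cyano group is bonded to N5; N7 stands in the middle of the chain with a formal plus charge; N4 is the end atom with a formal minus charge. The alkyne is `[CH:2]#[C:6]CC(C)(C)C`. C2 is the terminal carbon of the triple bond and holds a hydrogen; C6 is the inner carbon and holds a methylene carbon bearing the tert-butyl group.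

Two new bonds have to form, N5-C6 and N4-C2. Check that against the drawn product, `CC(C)(C)C[c:6]1[cH:2][n:4][n:7][n:5]1CC#N`. Walk round its ring with me: C6, N5, N7, N4, C2, and back to C6. N5 bears the methylene carbon with the cyano group, C6 bears the methylene carbon with the tert-butyl group, and C2 keeps its hydrogen. C6 is bonded to N5, so the two carbon substituents stand on neighbouring ring atoms. The drawing breaks no bond: N5-N7, N7-N4 and C6-C2 stay in place as ring bonds.

Two conventions now, for everything that comes. Bond orders are Wiberg bond orders in the IAO basis. Unless the sentence names something else, read every energy as electronic energy at B3LYP-D3(BJ)/def2-SVP in the gas phase and every barrier as measured from the complex of the two partners.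

So let us walk the path. Where does the transition state lie? 28% of the stretch of the path in which the bonds change lies before the transition state. And how do you place it by the bond orders? Early or late is judged here by the bond orders: on average the two forming bonds have come 22% of their way at the transition state (early under 40%, late over 60%), which makes it early; the place on the way, in per cent of the stretch, is a second measure. How high does it stand? The climb comes out as an 18.0 kcal/mol barrier in electronic energy above the complex of the two partners at B3LYP-D3(BJ)/def2-SVP in the gas phase. Beside it stands a 22.5 kcal/mol barrier in electronic energy above the complex of the two partners at ωB97M-V/def2-TZVP//B3LYP-D3(BJ)/def2-SVP in the gas phase. The path runs in one stage.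

Past the barrier, how do N5-C6 and N4-C2 stand? 48% into the stretch of the path in which the bonds change, the electronic energy at B3LYP-D3(BJ)/def2-SVP in the gas phase stands at 11.4 kcal/mol above the complex of the two partners; N5-C6 is 2.07 Å long (bond order 0.49), N4-C2 is 1.87 Å long (0.64). And what do you find for N5-C6 and N4-C2 close to the end of that stretch? 99% into that stretch the energy stands at -52.8 kcal/mol; N5-C6 is 1.46 Å long (bond order 1.15), N4-C2 is 1.39 Å long (1.28).

What remains? From the point at 99% of that stretch the energy has 14.4 kcal/mol yet to fall to the minimum at the product end of the path. For the step as drawn, the calculation gives a reaction energy of -67.2 kcal/mol in electronic energy between the minima at the two ends of the path at B3LYP-D3(BJ)/def2-SVP in the gas phase.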